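`O=c1o[cH:9][cH:1][cH:4][cH:6]1.COC(=O)[C:3](NC(C)=O)=[CH2:5]`

Two bonds have to be made and none has to be broken outright: C6-C5 forms and C9-C3 forms in the reaction `O=c1o[cH:9][cH:1][cH:4][cH:6]1.COC(=O)[C:3](NC(C)=O)=[CH2:5]>>COC(=O)[C@:3]1(NC(C)=O)[C@H:9]2OC(=O)[C@H:6]([CH:4]=[CH:1]2)[CH2:5]1`. The step drawn here, read from left to right, is a Diels-Alder reaction of a 2-pyrone with an alkene. The ring of the pyrone runs from its carbonyl carbon through the ring oxygen to C9, then on through C1 and C4 to C6, and C6 is bonded to the carbonyl carbon. Each of these four labelled carbons bears one hydrogen. Drawn with localised double bonds, the ring has its diene in the chain C9, C1, C4, C6, with one double bond between C9 and C1 and another between C4 and C6. C9 is the diene end attached to the ring oxygen, and C6 is the diene end attached to the carbonyl carbon. The alkene has two different ends. C5 is a terminal methylene carbon. C3 bears no hydrogen; it carries a methyl ester group and an acetamido group, the latter attached through its nitrogen. Within the diene, C4-C1 rises to a double bond, C6-C4 drops to a single bond and C1-C9 drops to a single bond. In the alkene, C5-C3 drops to a single bond. New in the product is a six-membered carbocycle of C3, C9, C1, C4, C6 and C5, and the lactone link of ring oxygen and carbonyl carbon bridges C9 and C6. C3 now bears four non-hydrogen groups: the ester group, the acetamido group, C5 and C9. Electronic energies in the gas phase, barriers from the separated molecules; both levels on geometries from B3LYP-D3(BJ)/def2-SVP. From M06-2X/def2-TZVP to ωB97M-V/def2-TZVP this step's barrier goes from 21.4 kcal/mol to 21.7 kcal/mol: by +0.3 kcal/mol. Over 57 steps of the class, computed alike, that change has a median of +0.1 kcal/mol; its middle eight tenths run from -0.4 kcal/mol to +0.5 kcal/mol: this step lies inside that span. The class's median move, +0.1 kcal/mol, is small: what counts on a next step of this class computed alike is the allowance: the barrier at M06-2X/def2-TZVP with the median added came within 0.5 kcal/mol of the barrier at ωB97M-V/def2-TZVP in eight of ten or more of these steps. This step's own sum, 21.5 kcal/mol, misses its barrier at ωB97M-V/def2-TZVP by 0.2 kcal/mol: within the allowance; taken as it is, the barrier at M06-2X/def2-TZVP misses that at ωB97M-V/def2-TZVP by 0.3 kcal/mol; this step is itself among the 57 steps counted.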